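The 2-methoxyphenyl member: `[F:5][C:9][F:8].COc1ccccc1C(C)(C)[C:4]#[CH:1]>>COc1ccccc1C(C)(C)[C:4]1=[CH:1][C:9]1([F:5])[F:8]`. The 4-nitrophenyl member: `[F:5][C:9][F:8].CC(C)(c1ccc([N+](=O)[O-])cc1)[C:4]#[CH:1]>>CC(C)(c1ccc([N+](=O)[O-])cc1)[C:4]1=[CH:1][C:9]1([F:5])[F:8]`.

Taken from left to right as drawn, the one reaction is an addition of a singlet carbene to an alkyne (a cyclopropene forms) and so is the other.

Both reactions have the same carbene on the left-hand side: a carbon, C9, that bears F5 and F8 and nothing else. The other molecule on that side is in both members a terminal alkyne. C1 carries a hydrogen, a triple bond joins C1 to C4, and C4 is also bonded to a carbon that bears two methyl groups and a substituted phenyl ring. The right-hand side of each reaction is a single molecule, in which C9 is bonded to both alkyne carbons. C9-C1 and C9-C4 are the new bonds, and C1, C4 and C9 make up a three-membered ring. Within that ring, C1-C4 is drawn as a double bond where the left-hand side has a triple bond. No pair of atoms bonded on the left-hand side has lost its bond on the right-hand side.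

The one group that is changed is the substituent on the phenyl ring. In the 2-methoxyphenyl member, a methoxy group stands on the ring carbon adjacent to the point of attachment. In the 4-nitrophenyl member, a nitro group stands on the ring carbon opposite that point. On both sides of each reaction, the group stands on none of C1, C4 and C9 and next to none of them: it sits further off, on the ring, which the carbon with the two methyl groups links to C4.

What is compared throughout is the electronic reaction energy at B3LYP-D3(BJ)/def2-SVP; a difference of 1.0 kcal/mol or less is too close to call; above that, the lower reaction energy is the more negative or less positive one; a reaction energy is, for both members, the difference between the separate, relaxed molecules of the two sides, left-hand side subtracted from right-hand side; the same structures, those optimised in the gas phase, are used in both media. In the gas phase, -60.1 kcal/mol is computed as the reaction energy of the 2-methoxyphenyl member, -58.1 kcal/mol as that of the 4-nitrophenyl member; the two differ by 2.0 kcal/mol, with the 2-methoxyphenyl member the lower. The 2-methoxyphenyl member has a reaction energy of -59.8 kcal/mol in a conductor-like polarizable continuum model of acetonitrile, the 4-nitrophenyl member one of -58.1 kcal/mol: a difference of 1.7 kcal/mol, and the 2-methoxyphenyl member lies lower. The difference, the 4-nitrophenyl member's reaction energy less the 2-methoxyphenyl member's, is what a formal exchange would cost or give: the 4-nitrophenyl member's reaction forwards together with the 2-methoxyphenyl member's backwards. Putting the conductor-like model of acetonitrile in place of the gas phase shifts the 2-methoxyphenyl member's reaction energy by +0.3 kcal/mol and the 4-nitrophenyl member's by 0.0 kcal/mol: the difference goes from +2.0 kcal/mol to +1.7 kcal/mol, a change of 0.3 kcal/mol. In this class, where 177 pairs of 135 reactions are counted, one reaction energy shifts by 0.4 kcal/mol and a pair's difference by 0.3 kcal/mol (median sizes); in eight pairs out of ten the difference changes by 0.7 kcal/mol at most; a lower member is named in the gas phase in 79 pairs; in the conductor-like model of acetonitrile that member stays lower in 67, gives way in none, and the call is too close in 12; this pair is part of that count. Looking ahead to the next pair of this class, the difference in the gas phase is kept as the estimate in the conductor-like model of acetonitrile, with 0.7 kcal/mol either way covering eight cases out of ten; of the 79 ranked pairs the ranking survives in 67; single reaction energies are shifted more, but less than twice as much: 0.4 kcal/mol against 0.3 kcal/mol in the median; the counts compare one setting with the other and give no verdict on the continuum model. Held against that rule, this pair's difference changes by 0.3 kcal/mol, within the rule's 0.7 kcal/mol; in the gas phase as in the conductor-like model of acetonitrile, the lower reaction energy belongs to the 2-methoxyphenyl member.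

How often such an estimate holds was counted on some computed cases of the class; for further cases it may hold less often.

On the same geometries the more reliable ωB97M-V/def2-TZVP gives gas-phase reaction energies of -52.7 kcal/mol for the 2-methoxyphenyl member and -50.5 kcal/mol for the 4-nitrophenyl member.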